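`CN(C)C(=O)[CH-:8][S@+:4](C)[CH2:3][CH:2]=[CH2:9]>>CN(C)C(=O)[C@H:8]([CH2:9][CH:2]=[CH2:3])[S:4]C`

`C[S@@+:4]([CH2:3][CH:2]=[CH2:9])[CH-:8]C=O>>C[S:4][C@@H:8](C=O)[CH2:9][CH:2]=[CH2:3]`

As drawn, from left to right, either reaction is a [2,3]-sigmatropic rearrangement of an allylic sulfonium or ammonium ylide.

The one change between the two ylides is the group on C8: the dimethylcarbamoyl member has a carbonyl carbon there bearing a dimethylamino group, and the formyl member has a carbonyl carbon bearing a hydrogen. Everything else in the two reactants is the same. S4 carries a positive formal charge and holds three carbons: a methyl group, C8, and C3 of an allyl chain. C8 carries a negative formal charge and one hydrogen. The allyl chain runs from C3 through C2 to C9, with the double bond between C2 and C9. In both members the new bond C9-C8 forms and C3-S4 breaks. C2-C3 rises to a double bond, and C9-C2 drops to a single bond. The changed group sits directly on C8, an atom that gains a bond, and its own link to C8 stays intact. The products are neutral: S4 is a sulfide sulfur between the methyl group and C8, C3 is the end methylene of the chain, and C9 ties the chain to C8. The dimethylcarbamoyl member gives an amide and the formyl member an aldehyde, each with a methylthio group and the chain on the carbon next to the carbonyl.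

The numbers compared are electronic energies at B3LYP-D3(BJ)/def2-SVP; a gap is called only where it is larger than 1.0 kcal/mol; both members' barriers are counted from the reactant at its lowest located minimum; each structure is the one optimised in the gas phase, with the solvent model added by a single-point calculation.

In the gas phase one finds a barrier of 7.4 kcal/mol for the dimethylcarbamoyl member and of 12.0 kcal/mol for the formyl member; the dimethylcarbamoyl member's is the lower by 4.6 kcal/mol.

For the dimethylcarbamoyl member the barrier in a conductor-like polarizable continuum model of acetonitrile is 5.9 kcal/mol, for the formyl member it is 10.4 kcal/mol, a gap of 4.5 kcal/mol with the dimethylcarbamoyl member as the lower.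

Going from the gas phase to the conductor-like model of acetonitrile, the barrier of the dimethylcarbamoyl member moves by -1.5 kcal/mol, that of the formyl member by -1.6 kcal/mol; the gap, the formyl member's barrier less the dimethylcarbamoyl member's, goes from +4.6 kcal/mol to +4.5 kcal/mol: a move of 0.1 kcal/mol.

Across 30 counted pairs of 38 reactions in this class, a barrier's move has a median size of 0.9 kcal/mol, a gap's move one of 0.8 kcal/mol, and eight of ten gaps move by no more than 1.8 kcal/mol; where the gap is called in the gas phase, in 15 pairs, the order holds in the conductor-like model of acetonitrile in 10, turns in none and is too close to call in 5; this pair is one of those counted.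

If a further pair of this class is in question, the gap in the gas phase stands for the gap in the conductor-like model of acetonitrile, give or take 1.8 kcal/mol in eight cases of ten; a barrier by itself moves by 0.9 kcal/mol in the median, more than a gap (0.8 kcal/mol) but less than twice as far; none of these numbers says how accurate the continuum model is.

This pair's gap moves by 0.1 kcal/mol, within the allowance of 1.8 kcal/mol; the order of the two holds, with the dimethylcarbamoyl member the lower in the gas phase as in the conductor-like model of acetonitrile.

How often such an estimate holds was counted on some computed cases of the class; for further cases it may hold less often.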